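How high is the barrier of the step `C1(=O)[C@@]2(CS(=O)(N3CCN(CC3)c3c(cc([c:6]([Cl:1])n3)C(F)(F)F)Cl)=O)C(C)(C)[C@@H](C1)CC2.C[S-:5]>>C1N(CCN(C1)S(=O)(=O)C[C@]12C(C)([C@H](CC1)CC2=O)C)c1c(Cl)cc([c:6](n1)[S:5]C)C(F)(F)F.[Cl-:1]`, and what do C6-S5 and C6-Cl1 look like at its transition state?

The forecaster's first thought on seeing these structures was that C6 should be well activated. It reasoned that the ring nitrogen next to C6 could take up negative charge. The neighbouring trifluoromethyl group was thought to stabilise charge on that position and to withdraw density strongly. The forecaster judged that the piperazine nitrogen would only mildly raise the barrier. The forecaster expected chloride and a sulfur nucleophile to give a very shallow adduct or none at all, and it pictured a single saddle point with an adduct-like geometry. It assumed that the polar contacts of the anion with the distant sulfonamide and ketone would be partly given up, and that this would add to the barrier. The forecaster inferred a free-energy barrier from these points. At the saddle point it expected C6-Cl1 to be stretched and C6-S5 to be longer than in the product.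

Now to the calculation. The change drawn is an attack by an anionic nucleophile on an aromatic carbon that bears a halogen. In the reactants C6 bears Cl1 and S5 carries the negative charge of the methanethiolate; in the products C6 bears S5 and Cl1 is a chloride anion. The bond C6-S5 forms and C6-Cl1 breaks, both at the one carbon C6.

Energies come next. Energies and structures were obtained with OrbMol v2, which is a neural network potential. Gas-phase free energy (Grimme's treatment of low modes, at 298 K and 1 atm) is meant, counted from the partners' complex, save where noted. How high, then, is the climb? This step has a 10.8 kcal/mol barrier; the blind guess of 12.0 kcal/mol for the barrier came out 1.2 kcal/mol too high. For the step as a whole there is a reaction energy that comes to -32.3 kcal/mol between the two end minima, the products staying together as one complex. The path began from a single starting conformer.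

Now the geometry, the other part of your question. A word on the terms: bond orders (Wiberg) and charges are from GFN2-xTB.

Begin with the bond that breaks. The reactant has C6-Cl1 of length 1.74 Å at the reactant end of the path. At the transition state this bond shows a C6-Cl1 bond order of 0.92 at the saddle. The computed saddle point shows C6-Cl1 measuring 1.78 Å at the transition state. The forecast of 2.02 Å for C6-Cl1 came out 0.24 Å too long.

Now the bond that forms. In the product, C6 and S5 are joined with a C6-S5 separation of 1.77 Å at the product end. The transition state shows a C6-S5 bond order of 0.43 at the saddle. For the distance there, the calculation gives C6-S5 measuring 2.36 Å in the transition state; the forecast of 2.20 Å for C6-S5 proved 0.16 Å too short. The potential mimics ωB97M-V/def2-TZVPD. The energy of the saddle point was lowered by three tenths of a kcal/mol, to match DFT on related steps.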